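A forecaster who sees only these structures would think first of the weak oxygen-oxygen link. Let us put the step on the board and read it slowly: `C[CH:9]=[CH2:7].COc1ccc([C:6](=[O:8])[O:2][OH:1])cc1>>C[C@H:9]1[CH2:7][O:1]1.COc1ccc([C:6]([OH:8])=[O:2])cc1`. The step drawn here, read from left to right, is an epoxidation of an alkene by a peracid (the Prilezhaev reaction). Partner A is `[CH2:7]=[CH:9]C`, which bears C7 and C9, and partner B is `COc1ccc([C:6](=[O:8])[O:2][OH:1])cc1`, which bears O1, O2, H1, C6 and O8.

We read the drawing from left to right. In partner A, C7 and C9 share a double bond, and C9 carries the methyl group. In partner B, a ring carries a methoxy group opposite the peracid group. From that ring the chain runs to C6, which bears O8 as its carbonyl oxygen, then on through O2 to O1, and O1 carries H1. As drawn, C7-O1 and C9-O1 form, O1-O2 and O1-H1 break, and H1-O8 forms. C7-C9 drops to a single bond, O2-C6 rises to a double bond and C6-O8 drops to a single bond.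

Now the forecaster's reasoning, from these structures alone. The forecaster pictured partner A attacking the outer oxygen O1 as a modest nucleophile. The methyl group on C9 should lower the barrier a little. The methoxy group should make O1 slightly less electrophilic. That should push the barrier up a touch. The forecaster weighed these two effects and guessed a figure for the barrier. The forecaster expected C7-O1 to be a bit shorter than C9-O1 because C9 would bear a partial positive charge that the methyl group could stabilize. O1-O2 was expected to be only moderately stretched from its normal length. Because the reaction should be strongly exothermic, the transition state was expected to lie early.

We turn to the calculation and to the optimised saddle point, which has a single imaginary frequency of 447i cm-1. We start at C7. For the bond closing there, the path runs between a C7-O1 distance of 1.44 Å at the product end of the path and a C7-O1 distance of 2.04 Å at the transition state. The forecast of 2.02 Å for C7-O1 was 0.02 Å too short, which counts as a hit.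

The peroxide link is our next stop. Here the path starts from an O1-O2 distance of 1.42 Å at the reactant end of the path and reaches an O1-O2 distance of 1.84 Å at the transition state. The forecast of 1.86 Å for O1-O2 was 0.02 Å too long, which counts as a hit.

Before we ask how the bonds compare, we fix our terms. Bond orders are Wiberg bond orders in the IAO basis and charges are IAO charges, at B3LYP-D3(BJ)/def2-SVP. So how far has each bond come? C7-O1 stands at 36% of its change in bond order at the transition state, and C9-O1 stands at 32% of its change in bond order. O1-O2 stands at 47% of its change in bond order. On the hydrogen side of the ring of atoms, H1-O8 stands at 17% of its change in bond order, and O1-H1 stands at 13% of its change in bond order. On average the several forming and breaking bonds stand at 29% of their change in bond order, with a synchronicity of 0.76 at the transition state. The blind forecast that the transition state would be early holds: the saddle point is early. Along the path the bonds change in one stage.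

We also look at the motion across the saddle point. Of the stretching of the several forming and breaking bonds in the imaginary mode, O1-O2 makes up 31%. The hydrogen contributes to that motion as well, and for its old bond, of the stretching of the several forming and breaking bonds in the imaginary mode, O1-H1 makes up 1%.

What about the charge? Partner A has given up 0.33 e of charge at the transition state, and partner B has taken up 0.33 e of charge at the transition state. On O2 we read a charge of -0.17 e on O2 at the reactant end of the path and a charge of -0.35 e on O2 at the transition state.

That leaves the energies, and we begin by saying what we count. Unless something else is named, an energy here is an electronic energy at ωB97M-V/def2-TZVP on geometries from B3LYP-D3(BJ)/def2-SVP in the gas phase and a barrier is counted from the separated molecules. Across the whole step the calculation gives a reaction energy of -50.2 kcal/mol between the separate, relaxed molecules of the two sides, in electronic energy at ωB97M-V/def2-TZVP//B3LYP-D3(BJ)/def2-SVP in the gas phase.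

For the climb, we pull the two partners apart at the saddle point and ask what each one pays for its shape. The 1.2 kcal/mol of electronic energy to distort partner A, the 27.6 kcal/mol of electronic energy to distort partner B and the electronic interaction energy of -15.6 kcal/mol between them add up to the barrier of 13.2 kcal/mol in electronic energy above the separated molecules at B3LYP-D3(BJ)/def2-SVP in the gas phase.

One number remains on the board, the climb itself with the energy named at the start. Here the calculation arrives at a barrier of 23.4 kcal/mol above the separated molecules, in electronic energy at ωB97M-V/def2-TZVP//B3LYP-D3(BJ)/def2-SVP in the gas phase. The blind forecast of 17.0 kcal/mol for the barrier in electronic energy above the separated molecules at ωB97M-V/def2-TZVP//B3LYP-D3(BJ)/def2-SVP in the gas phase was 6.4 kcal/mol too low.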